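As drawn in `Clc1ccc([C:1]#[N+:5][N-:4][C:9]2=[C:6]([CH3:2])CCC2)cc1>>Clc1ccc(/[CH:1]=[N:5]/[N:4]=[C:9]2/CCC[C:6]2=[CH2:2])cc1`, the nitrile carbon C1 bears a para-chlorophenyl group and is triply bonded to N5, while the methyl carbon C2, with H2 among its three hydrogens, stands on the ring carbon C6. C6 is doubly bonded to the ring carbon C9, and C9 carries N4, which gives the unbroken chain C2, C6, C9, N4, N5 and C1.

The step drawn here, read from left to right, is a [1,6] shift of hydrogen from a methyl group, cis to the dipole on the far carbon of the vinyl group, to the nitrile carbon of an N-vinyl nitrile imine, giving an azine. This shift is one of two rival steps of this nitrile imine, and this calculation does not show it to beat the other, ring closure to a 4H-pyrazole.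

The reactant holds a five-membered carbon ring with one double bond in it. Its dipole carries a formal positive charge on N5 and a formal negative charge on N4. The product, `[CH2:2]=[C:6]1CCC/[C:9]1=[N:4]/[N:5]=[CH:1]/c1ccc(Cl)cc1`, has no formal charges as drawn, and its ring has no double bond within it. One bond is new on the product side, H2-C1, and one is gone, H2-C2: H2 passes from C2 to C1. C1 holds no hydrogen in the reactant, and in the product H2 is its one hydrogen. N5-C1, a triple bond in the reactant, is a double bond in the product. C2 is a methylene end in the product, as C2-C6 rises to a double bond. C6-C9 drops to a single bond, and C9-N4 rises to a double bond. C6 and C9 remain neighbours in the ring, each now with a double bond leading out of it, C6 to carbon and C9 to nitrogen.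

The comparison is of electronic energies in the gas phase; a reaction energy is the difference between the reactant and the product, each at its lowest located minimum; the geometries come from B3LYP-D3(BJ)/def2-SVP and stay the same at both levels. The reaction energy of this step is -21.6 kcal/mol at B3LYP-D3(BJ)/def2-SVP, -23.0 kcal/mol at B3LYP-D3(BJ)/def2-TZVP: a shift of -1.4 kcal/mol. Among the 99 steps counted for this class, the shift has a median of -1.4 kcal/mol, eight of ten from -1.9 kcal/mol to -0.7 kcal/mol; among those counted, this step lies inside that span. For a further step in this class, the reaction energy at B3LYP-D3(BJ)/def2-TZVP is estimated as the one at B3LYP-D3(BJ)/def2-SVP less 1.4 kcal/mol, allowing 0.7 kcal/mol (how far that span reaches from its median); that margin is on the change of level alone. Worked on this step, -21.6 kcal/mol less 1.4 kcal/mol makes -23.0 kcal/mol: the value at B3LYP-D3(BJ)/def2-TZVP, to the tenth; taken over unchanged, the value at B3LYP-D3(BJ)/def2-SVP would lie 1.4 kcal/mol from the one at B3LYP-D3(BJ)/def2-TZVP.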